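Bonds to make in `CC(=O)[CH:5]=[N+:2]=[N-:3].COC(OC)[C:4]#[C:8]C>>COC(OC)[C:4]1=[C:8](C)[C@H:5](C(C)=O)[N:2]=[N:3]1`: C5-C8 and N3-C4, and nothing breaks outright. C5-N2 drops to a single bond, and C8-C4 goes from triple as drawn to double. Reading the partners: C5 carries a hydrogen and the acetyl group, and it starts the chain C5, N2, N3, with a formal plus on N2 and a formal minus on N3. On the other molecule, C4 carries the dimethoxymethyl group and C8 carries the methyl group. The two ends of the chain each take one of these carbons. C5 goes to C8, N3 goes to C4, and the product is neutral, with a five-membered ring closed through C4, C8, C5, N2 and N3.

The step drawn here, read from left to right, is a 1,3-dipolar cycloaddition of a diazo compound to an alkyne.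

The saddle point has the reacting atoms in a ring of five atoms, with the carbonyl group s-trans. That saddle point and the minima on both sides were optimised at B3LYP-D3(BJ)/def2-SVP, and every other level in these notes is a single point on those geometries. Open questions for this one saddle point: which way does the barrier shift at each other level, and by how much? What barrier stands at each level? And what does the reaction energy come to at each?

Unless the sentence names something else, read every energy as electronic energy at B3LYP-D3(BJ)/def2-SVP in the gas phase and every barrier as measured from the separated molecules.

I take the levels by name: first the one built on the same functional as the geometry's own, then the one built on another. Going from B3LYP-D3(BJ)/def2-SVP to B3LYP/6-31G(d)//B3LYP-D3(BJ)/def2-SVP, in electronic energy in the gas phase, raises the barrier, counted from the separated molecules, by 8.2 kcal/mol (this shift includes the effect of dropping the dispersion correction). Going from B3LYP-D3(BJ)/def2-SVP to PBE0-D3(BJ)/def2-TZVP//B3LYP-D3(BJ)/def2-SVP, in electronic energy in the gas phase, raises the barrier, counted from the separated molecules, by 3.4 kcal/mol.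

Now the barriers themselves, in that order, with the geometry's own level at the head. The barrier in electronic energy above the separated molecules in the gas phase, always with the saddle point and the minima on both sides as optimised at B3LYP-D3(BJ)/def2-SVP, comes to 11.6 kcal/mol at B3LYP-D3(BJ)/def2-SVP, 19.8 kcal/mol at B3LYP/6-31G(d) and 15.0 kcal/mol at PBE0-D3(BJ)/def2-TZVP.

The product side is still open. The step as drawn has a reaction energy of -49.6 kcal/mol in electronic energy between the separate, relaxed molecules of the two sides at B3LYP-D3(BJ)/def2-SVP in the gas phase. Next comes a reaction energy of -43.7 kcal/mol in electronic energy between the separate, relaxed molecules of the two sides at B3LYP/6-31G(d)//B3LYP-D3(BJ)/def2-SVP in the gas phase. The list closes with a reaction energy of -52.2 kcal/mol in electronic energy between the separate, relaxed molecules of the two sides at PBE0-D3(BJ)/def2-TZVP//B3LYP-D3(BJ)/def2-SVP in the gas phase.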